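`O=[C:2](CO[CH:3]=[O:7])[NH2:1]`

Four atoms, N1, C2, C3 and O7, make up the ring in which the bonds change at the saddle point. The reactant `O=[C:2](CO[CH:3]=[O:7])[NH2:1]` is an open chain. At one end stands a primary amide, in which the amino nitrogen N1 is bonded to the carbonyl carbon C2. At the other end stands a formate ester, in which C3 carries a hydrogen, the chain oxygen and the doubly bonded O7. A methylene group and the ester oxygen join the two ends. In the product `O=[C:2]1CO[C@@H:3]([NH2:1])[O:7]1` the amino group has left C2 and is attached to C3, while O7 has become a ring oxygen between C3 and C2. Read off the drawn structures, N1-C3 forms, C2-O7 forms, N1-C2 breaks, and C3-O7 drops to a single bond. The closure of C2-O7 gives a five-membered ring made of C2, the methylene carbon, the ester oxygen, C3 and O7, with the carbonyl oxygen of C2 kept outside it.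

The whole exchange takes place in a single step through that ring of four reacting atoms. How high is the barrier for it, and how does the number move when the level is changed on the same geometries? For the energies a convention is needed: what follows is electronic energy at B3LYP-D3(BJ)/def2-SVP in the gas phase wherever nothing else is named, with each barrier counted from the minimum at the reactant end of the path. For the climb to the saddle point the calculation gives a 56.1 kcal/mol barrier in electronic energy above the minimum at the reactant end of the path at B3LYP-D3(BJ)/def2-SVP in the gas phase. For the product side it gives a reaction energy of 13.4 kcal/mol in electronic energy between the minima at the two ends of the path at B3LYP-D3(BJ)/def2-SVP in the gas phase.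

The next level in turn yields a 54.9 kcal/mol barrier in electronic energy above the minimum at the reactant end of the path at M06-2X/def2-TZVP//B3LYP-D3(BJ)/def2-SVP in the gas phase. Against the geometry's own level, in electronic energy in the gas phase, the change from B3LYP-D3(BJ)/def2-SVP to M06-2X/def2-TZVP//B3LYP-D3(BJ)/def2-SVP lowers the barrier, counted from the minimum at the reactant end of the path, by 1.2 kcal/mol. The calculation gives a reaction energy of 8.8 kcal/mol in electronic energy between the minima at the two ends of the path at M06-2X/def2-TZVP//B3LYP-D3(BJ)/def2-SVP in the gas phase.

What does the remaining level give? The calculation gives a 53.2 kcal/mol barrier in electronic energy above the minimum at the reactant end of the path at ωB97M-V/def2-TZVP//B3LYP-D3(BJ)/def2-SVP in the gas phase. Here in electronic energy in the gas phase, the change from B3LYP-D3(BJ)/def2-SVP to ωB97M-V/def2-TZVP//B3LYP-D3(BJ)/def2-SVP lowers the barrier, counted from the minimum at the reactant end of the path, by 2.9 kcal/mol. For the two ends of the path it gives a reaction energy of 9.1 kcal/mol in electronic energy between the minima at the two ends of the path at ωB97M-V/def2-TZVP//B3LYP-D3(BJ)/def2-SVP in the gas phase.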